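Which bonds change in the step `CN(C)C(=O)C(C)(C)[c:8]1[n:9][s:7][c:5](=O)[o:3]1>>CN(C)C(=O)C(C)(C)[C:8]#[N+:9][S-:7].O=[C:5]=[O:3]`, what stands on each side of it, and what margin belongs on a further step of its class? The step drawn here, read from left to right, is a loss of carbon dioxide from a 1,3,4-oxathiazol-2-one to a nitrile sulfide. Bonds C8-O3 and S7-C5 are the two that have to break, and no bond forms between atoms that are apart in the reactant. The reactant is one neutral molecule built on a five-membered ring with a single side chain. That chain starts at C8, which bears a carbon carrying two methyl groups and a dimethylamide group. C5 carries a carbonyl oxygen outside the ring, and O3 is its ring neighbour. Once S7-C5 is gone, C5 is bonded to these two oxygens alone, and C5-O3 rises to a double bond. This unit is one product, carbon dioxide, with C5 at its centre and O3 at one end. The remaining product is an open chain that runs from the side-chain carbon through C8 and N9 to S7. C8-N9 is drawn there as a triple bond. N9 bears a formal positive charge in that product, and S7, now a terminal atom bonded to N9 alone, bears a formal negative charge. The two charges cancel across the chain. The geometries come from B3LYP-D3(BJ)/def2-SVP and stay the same at both levels; all energies are electronic energies in the gas phase; each reaction energy is taken between the separate, relaxed molecules of the two sides. The reaction energy of this step is 17.3 kcal/mol at M06-2X/def2-TZVP, 22.0 kcal/mol at ωB97M-V/def2-TZVP: a shift of +4.7 kcal/mol. Within the class, over 261 counted steps, shifts run from +4.4 kcal/mol to +5.0 kcal/mol in eight cases of ten, with a median of +4.7 kcal/mol; this step, one of those counted, lies inside that span. For a further step of this class, add 4.7 kcal/mol to the value at M06-2X/def2-TZVP, and the result estimates its reaction energy at ωB97M-V/def2-TZVP, usually to within 0.3 kcal/mol (how far the span above reaches from its median); such a margin covers the move from one level to the other and says nothing of the error left at the second. On this step 17.3 kcal/mol plus 4.7 kcal/mol gives 22.0 kcal/mol, which is the value computed at ωB97M-V/def2-TZVP to the tenth.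

How often such an estimate holds was counted on some computed cases of the class; for further cases it may hold less often.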